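`C[C:3](C)=[S+:4][O-:9].CC(C)[C:5]#[CH:1]`

Two methyl groups sit on C3 of the sulfine `C[C:3](C)=[S+:4][O-:9]`, the carbon double-bonded to S4, and S4 in turn carries O9; an isopropyl group sits on C5 of the alkyne `CC(C)[C:5]#[CH:1]`, and the other alkyne carbon, C1, bears one hydrogen. The reaction as drawn is `C[C:3](C)=[S+:4][O-:9].CC(C)[C:5]#[CH:1]>>CC(C)[C:5]1=[CH:1][C:3](C)(C)[S:4][O:9]1`. As drawn, from left to right, this step is a 1,3-dipolar cycloaddition of a sulfine (a thiocarbonyl oxide) to an alkyne. The sulfine is drawn with formal charges, plus on S4 and minus on O9, and the alkyne without any. The product side holds one uncharged molecule, `CC(C)[C:5]1=[CH:1][C:3](C)(C)[S:4][O:9]1`, a five-membered ring that runs through C5, C1, C3, S4 and O9. Two bonds are new there: C3-C1 joins the dimethyl-substituted carbon of the sulfine to the hydrogen-bearing alkyne carbon, and O9-C5 joins the oxygen to the isopropyl-bearing alkyne carbon. No link between two atoms is gone on the product side. C3-S4 drops to a single bond, and C1-C5, a triple bond in the alkyne, stands in the ring as a double bond. C3 carries four single bonds, to its two methyl groups, to S4 and to C1. One set of geometries, optimised at B3LYP-D3(BJ)/def2-SVP, serves both levels; reaction energies are differences between the separate, relaxed molecules of the two sides; electronic energies in the gas phase are used throughout. The reaction energy of this step is -60.9 kcal/mol at B3LYP-D3(BJ)/def2-SVP, -49.6 kcal/mol at ωB97M-V/def2-TZVP: the reaction energy shifts by +11.3 kcal/mol. Over 679 counted steps of this class, shifts run from +9.0 kcal/mol to +13.7 kcal/mol in eight cases of ten, with a median of +11.6 kcal/mol; among those counted, this step lies inside that span. With a further step of this class in hand, the estimate of the reaction energy at ωB97M-V/def2-TZVP is the value at B3LYP-D3(BJ)/def2-SVP plus 11.6 kcal/mol, give or take 2.6 kcal/mol, that span's farthest reach from its median; what the margin covers is the shift's spread among the counted steps, not the error of either level. Worked on this step, -60.9 kcal/mol plus 11.6 kcal/mol makes -49.3 kcal/mol, against -49.6 kcal/mol at ωB97M-V/def2-TZVP; the two values lie 0.3 kcal/mol apart, inside the margin.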